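In `N[C:7]([C:5](=[O:2])[OH:3])=[C:6](N)N>>N[C:7](=[C:5]=[O:2])[C:6](N)(N)[OH:3]` the bond to be made is C6-O3 and the bond to be broken is C5-O3. A class here gathers steps in which the same bonds change; in this step a carbon-oxygen bond forms, a carbon-oxygen bond breaks, a carbon-carbon single bond becomes a double bond and a carbon-carbon double bond becomes a single bond; its fellow members are steps that start from one molecule, from two public data sets, recomputed here. Of a structure only the changing bonds, and which of them have an atom in common, decide on membership; 10 non-hydrogen atoms is the largest member's size.

The reactant is a carboxylic acid whose carboxyl carbon C5 bears the carbonyl oxygen O2 and the hydroxyl oxygen O3 and is joined by a single bond to the alkene carbon C7. C7 carries one amino group and is double-bonded to C6, which carries two amino groups. Reactant and product are isomers, each a single neutral molecule with no formal charge drawn. The hydroxyl group passes from C5 to C6, with O3 carrying its hydrogen along. C7-C6 drops to a single bond and C5-C7 rises to a double bond. At the saddle point C5, O3, C6 and C7 form a four-membered ring, with O2 outside it. The product is a ketene: C5 now has double bonds to C7 and to O2 and bears no other atom, C7 bears one amino group, and C6 is a saturated carbon bearing two amino groups, the hydroxyl group and C7.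

Both barriers are electronic energies in the gas phase, counted from the minimum at the reactant end of the path, on geometries from B3LYP-D3(BJ)/def2-SVP. The barrier of this step: 60.2 kcal/mol at B3LYP-D3(BJ)/def2-SVP; 57.8 kcal/mol at ωB97M-V/def2-TZVP; the move, -2.4 kcal/mol. Eight of ten of the 302 steps of its class computed alike show a move between -1.5 kcal/mol and +4.4 kcal/mol, with a median of +0.7 kcal/mol: this step lies under the lower end of that span. A median move of +0.7 kcal/mol against an allowance of 3.7 kcal/mol: on a next step of this class computed alike the median settles little; the barrier at B3LYP-D3(BJ)/def2-SVP with the median added came within that allowance of the barrier at ωB97M-V/def2-TZVP in eight of ten or more of these steps. Taken as it is, this step's barrier at B3LYP-D3(BJ)/def2-SVP misses the one at ωB97M-V/def2-TZVP by 2.4 kcal/mol; with the median added the sum reads 60.9 kcal/mol and misses by 3.1 kcal/mol: within the allowance; on this step the median added makes the miss larger, not smaller; that allowance is the span's longer side from the median: a step can lie beyond the end nearer the median and within the allowance. This step is one of the 302 steps counted.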